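Two new bonds have to be made in `Fc1ccccc1/[CH:4]=[S+:6]/[O-:5].FC(F)(F)[C:7]#[CH:2]>>Fc1ccccc1[C@H:4]1[S:6][O:5][CH:2]=[C:7]1C(F)(F)F`: C4-C7 and O5-C2. No bond in the drawn structures is cut outright. C4-S6 drops to a single bond, and C7-C2 drops from a triple to a double bond. C4 carries a hydrogen and the fluorine-bearing benzene ring, and S6 carries O5. In the alkyne, C7 carries the trifluoromethyl group and C2 carries a hydrogen. C4 joins C7 and O5 joins C2, so a ring of five atoms closes in the product: C4, S6, O5, C2 and C7.

The step drawn here, read from left to right, is a 1,3-dipolar cycloaddition of a sulfine (a thiocarbonyl oxide) to an alkyne.

Anyone planning to make this ring has a few plain questions. How high is the barrier? How far does that number differ from one level to another on the same structures? And what happens to the reaction energy? The saddle point and the minima on both sides were optimised at B3LYP-D3(BJ)/def2-SVP in the gas phase, and every other level here is a single point on those structures.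

Energies are given in electronic energy at B3LYP-D3(BJ)/def2-SVP in the gas phase, unless something else is named, and a barrier is counted from the separated molecules. For the step as drawn, the calculation starts with a 4.9 kcal/mol barrier in electronic energy above the separated molecules at B3LYP-D3(BJ)/def2-SVP in the gas phase. A second functional on the same basis set comes to a 4.4 kcal/mol barrier in electronic energy above the separated molecules at PBE0-D3(BJ)/def2-SVP//B3LYP-D3(BJ)/def2-SVP in the gas phase. A third functional, still on that basis set, comes to an 8.9 kcal/mol barrier in electronic energy above the separated molecules at ωB97X-D/def2-SVP//B3LYP-D3(BJ)/def2-SVP in the gas phase. Keep the third functional and change the basis set, and the answer is an 18.1 kcal/mol barrier in electronic energy above the separated molecules at ωB97X-D/def2-TZVP//B3LYP-D3(BJ)/def2-SVP in the gas phase.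

Now the far end of the step, with the sulfine and the alkyne on one side and the closed ring on the other. The structures' own level gives a -69.5 kcal/mol reaction energy in electronic energy between the separate, relaxed molecules of the two sides at B3LYP-D3(BJ)/def2-SVP in the gas phase. The second functional gives a -77.2 kcal/mol reaction energy in electronic energy between the separate, relaxed molecules of the two sides at PBE0-D3(BJ)/def2-SVP//B3LYP-D3(BJ)/def2-SVP in the gas phase. The third functional gives a -75.8 kcal/mol reaction energy in electronic energy between the separate, relaxed molecules of the two sides at ωB97X-D/def2-SVP//B3LYP-D3(BJ)/def2-SVP in the gas phase. With the basis set changed, the calculation comes to a -56.2 kcal/mol reaction energy in electronic energy between the separate, relaxed molecules of the two sides at ωB97X-D/def2-TZVP//B3LYP-D3(BJ)/def2-SVP in the gas phase.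

Back to the barrier, with each single point set against the level that produced the structures, in the same order. Going from B3LYP-D3(BJ)/def2-SVP to PBE0-D3(BJ)/def2-SVP//B3LYP-D3(BJ)/def2-SVP, in electronic energy in the gas phase, moves the barrier, counted from the separated molecules, by 0.5 kcal/mol, which counts as about the same. Then, going from B3LYP-D3(BJ)/def2-SVP to ωB97X-D/def2-SVP//B3LYP-D3(BJ)/def2-SVP, in electronic energy in the gas phase, raises the barrier, counted from the separated molecules, by 4.0 kcal/mol. And with the basis set changed as well, going from B3LYP-D3(BJ)/def2-SVP to ωB97X-D/def2-TZVP//B3LYP-D3(BJ)/def2-SVP, in electronic energy in the gas phase, raises the barrier, counted from the separated molecules, by 13.2 kcal/mol.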